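`[CoH:6]<-1(<-[C-]#[O+])(<-[C-:3]#[O+])(<-[P:2](C)(c2ccccc2)C)<-[CH:5](c2c(c(n(C)nc2-c2ccccc2)=O)NCC)=[CH2:1]1`

Start with what stays the same on both sides of the step: the pyridazinone ring keeps its phenyl, methyl and ethylamino groups, and it stays bonded to C5. Here is the step, a cobalt hydride turning into a cobalt alkyl: `[CoH:6]<-1(<-[C-]#[O+])(<-[C-:3]#[O+])(<-[P:2](C)(c2ccccc2)C)<-[CH:5](c2c(c(n(C)nc2-c2ccccc2)=O)NCC)=[CH2:1]1>>[Co:6](<-[P:2](c1ccccc1)(C)C)([CH2:1][CH2:5]c1c(-c2ccccc2)nn(C)c(=O)c1NCC)(<-[C-]#[O+])<-[C-:3]#[O+]`. What sits on the metal? In the starting complex Co6 holds dimethylphenylphosphine and two carbon monoxide ligands. Co6 also holds H6 and, side-on, the vinyl group made of C5 and C1. What kind of step is this? In kind, the step is an insertion of an alkene into a cobalt-hydrogen bond that gives the linear alkyl. Follow the moving atoms: C5-H6 forms while Co6-H6 and Co6-C5 turn into an agostic contact. A neural network potential named OrbMol v2 yielded both energies and geometries; OrbMol v2 approximates ωB97M-V/def2-TZVPD, and a small network trained at that level on similar steps corrected both geometries and energies. The complex was treated as a singlet throughout.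

The forecaster had the drawing, the kind of step, the method and a note on the starting form, but no number. The forecaster reasoned that the metal began as a saturated hydride and ended as an unsaturated alkyl, and it judged the trade of bonds favourable. It expected that gain to be trimmed by the lost coordination site and by the vinyl group's lost conjugation with the electron-poor ring. It judged that the carbonyls made cobalt a poor back-donor, which held the alkene loosely and left the hydride mobile, and it reasoned that the phosphine firmed up the metal-hydrogen bond and added crowding. It expected C5, the carbon carrying the ring, to be the harder end, and it added the cost of turning the alkene to the cost of insertion. For the saddle point it expected a tight arrangement, with H6 still firmly held by cobalt and the new bond far from finished.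

What did the calculation find? Barriers are counted from the starting form, in gas-phase electronic energy. The step climbs to a saddle point 13.0 kcal/mol above the start. One initial conformer lies behind the barrier. The forecast of 13.0 kcal/mol for the barrier met the computed value. And the end of the step? Counted from the start, the final form is 2.5 kcal/mol higher. The guess for the end minus the start, -5.0 kcal/mol, lay 7.5 kcal/mol too low. The final form faces an activation barrier of 10.5 kcal/mol for the way back. Keep one caution in view: zero-point energy is not part of the electronic energies, while a hydrogen moves in this step.

Now look at the transition state. C5-H6 is 1.60 Å at the transition state and 1.16 Å in the second minimum. The guess for C5-H6 in the transition state, 1.70 Å, lay 0.10 Å too long. Co6-H6 measures 1.49 Å in the transition structure, against 1.47 Å in the first minimum and 1.73 Å in the second minimum. The guess for Co6-H6 at the transition state, 1.53 Å, lay 0.04 Å too long. At the saddle point the angle Co6-H6-C5 comes to 85°. How does the alkene sit? The alkene starts turned across the bond from Co6 to H6 and has not fully lined up at the transition state. At the saddle point C5-C1 stands at 1.42 Å; it is 1.40 Å in the first minimum and 1.51 Å in the second minimum. And the metal's hold on the carbons? In the first minimum Co6-C5 is 2.09 Å, at the saddle point 2.10 Å, in the second minimum 2.23 Å. Co6-C1 is 2.02 Å at the saddle and 1.95 Å in the second minimum. At the end H6 and C5 are held by Co6 in an agostic contact that is not drawn. Where does the phosphine stand? On Co6, P2 starts beside H6, and at the end it still stands beside H6. Read its bond and a carbonyl bond together: Co6-P2 goes from 2.15 Å through 2.19 Å at the transition state to 2.20 Å, and at the transition state Co6-C3 is 1.77 Å; it is 1.81 Å in the first minimum and 1.75 Å in the second minimum. The survey stops here: forms with the ligands rearranged were not computed, and no other reactive group of the molecule was examined. The drawing fixed which carbon ends on cobalt, and the calculation did not choose it.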